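Which bonds have to be made and broken in `F[C:7]F.O=C[C:2](Cl)=[CH2:8]>>O=C[C@:2]1(Cl)[C:7](F)(F)[CH2:8]1`, and what sits at the atoms that react?

As drawn, from left to right, this step is an addition of a singlet carbene to an alkene (cyclopropanation).

Start with C7-C8 and C7-C2: these are the two bonds that form, and both start at the same carbon, C7. No bond breaks as drawn; C8-C2 drops to a single bond. The left side holds two molecules and the right side one. C7 belongs to difluorocarbene, `F[C:7]F`, a neutral carbon with two bonds, both to fluorine, and no hydrogen. The other molecule, `[CH2:8]=[C:2](Cl)C=O`, is an unsaturated aldehyde: C8 is its methylene end, and C2, the inner alkene carbon, carries the chlorine and the aldehyde group. The product, `O=C[C@@:2]1(Cl)[CH2:8][C:7]1(F)F`, is a single molecule built on a three-membered carbon ring, a cyclopropane with an aldehyde group. C2 is a stereocentre there, drawn as one configuration, with the chlorine, the aldehyde group, C7 and C8 as its four different substituents.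

The class is one in which two molecules become one; both reaction energies are differences between the separate, relaxed molecules of the two sides, product side less reactant side; a single level serves throughout, B3LYP-D3(BJ)/def2-SVP in the gas phase, for geometries and harmonic frequencies too; 298.15 K, every species an ideal gas at 1 atm.

This step has an electronic reaction energy of -50.4 kcal/mol; in free energy it stands at -34.2 kcal/mol: a correction of +16.2 kcal/mol.

Two molecules end as one, so free motion has turned into vibration: the entropy term alone comes to +13.4 kcal/mol; the remaining +2.8 kcal/mol of the correction comes from zero-point energy and thermal enthalpy.

For the 22,021 computed steps of whatever class in which two molecules become one, the largest with 28 non-hydrogen atoms, the median correction is +18.1 kcal/mol, four in five from +16.1 kcal/mol to +19.7 kcal/mol; so a step of no known class is estimated by its electronic reaction energy plus 18.1 kcal/mol, with 2.0 kcal/mol as the margin. That margin comes from the classes counted, most of them cycloadditions, and does not hold for every class: many steps that join two molecules add only about 15 kcal/mol.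

For the 134 steps counted in this class alone the correction has a median of +16.7 kcal/mol and spans +16.1 kcal/mol to +17.2 kcal/mol in four cases of five; this step lies inside that range.

With the class known, add 16.7 kcal/mol to a further step's electronic reaction energy to get the one in free energy, with a margin of 0.6 kcal/mol, as far as that range reaches from the median; what the margin covers is the correction's spread, not the error of a reaction energy.

This step by the coarser rule: -32.3 kcal/mol, against -34.2 kcal/mol from the calculation, a gap of 1.9 kcal/mol, inside that rule's margin of 2.0 kcal/mol.

With the class's median instead, -50.4 kcal/mol plus 16.7 kcal/mol makes -33.7 kcal/mol, 0.5 kcal/mol away from the computed -34.2 kcal/mol, inside the class's margin of 0.6 kcal/mol; on this step the class's rule is the closer of the two.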